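The reaction `[BH3-:9][NH3+:2].C[C:7](c1cccc(C(F)(F)F)c1)=[O:1]>>[BH2:9][NH2:2].C[C@@H:7](c1cccc(C(F)(F)F)c1)[OH:1]` asks for two bonds to break, H2-N2 and B9-H9, and for two to form, H2-O1 and H9-C7. One partner holds a boron and a nitrogen joined by a single bond: B9 carries three hydrogens and a formal negative charge, and N2 carries three hydrogens and a formal positive charge. H9 is one of the hydrogens on B9, and it ends on C7. H2 is one of the hydrogens on N2, and it ends on O1. The other partner is a ketone, in which C7 is double-bonded to O1 and also carries a methyl group and an aryl ring. That ring is a six-membered benzene ring, with a trifluoromethyl group meta to the carbonyl substituent. Neither the ring nor the methyl group carries a bond that changes. C7-O1 drops to a single bond. C7 then bears four different groups, and the alcohol is drawn as one enantiomer. On the boron side, B9 keeps two hydrogens and N2 keeps two, and B9-N2 is drawn as a single bond on both sides of the arrow. The formal charges of the left-hand drawing are gone on the right, and both products are drawn neutral. How high is the barrier to this exchange of hydrogens?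

Each number in a solvent rests on single points at the gas-phase geometries, in electronic energy at B3LYP-D3(BJ)/def2-SVP, and is set against the gas phase; the barrier is counted from the complex of the two partners; up to 0.5 kcal/mol counts as about the same. H2 and H9 begin on adjacent atoms, N2 and B9, and they end on adjacent atoms, O1 and C7. The calculation assigns the transfer of H2 and H9 a barrier of 15.0 kcal/mol in the gas phase. In the conductor-like model acetonitrile raises the barrier by 4.0 kcal/mol and toluene raises it by 2.2 kcal/mol. O1 and C7 are the two ends of the carbonyl group. In SMD acetonitrile raises the barrier by 5.5 kcal/mol and toluene raises it by 2.8 kcal/mol. For acetonitrile SMD leaves the barrier 1.5 kcal/mol above the conductor-like model's, the larger of the two gaps between the models. The charges are IAO charges. The named atoms are the boron B9, the nitrogen N2, H9 on boron, H2 on nitrogen, and the carbonyl atoms C7 and O1 of the ketone; at them H2-N2 and B9-H9 break, H2-O1 and H9-C7 form, and C7-O1 drops to a single bond. The named atoms bear about as much charge, whatever its sign, at the transition state as at the reactant end of the path. In every 100 steps computed alike whose named atoms bear about as much charge, signs aside, at the transition state, acetonitrile in the conductor-like model lowers the barrier in 51, raises it in 16 and leaves it about the same in 33: this step belongs to the 16 with the higher barrier; in SMD acetonitrile raises this step's barrier.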